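A: Start with what is drawn. The reactant is `C/[CH:2]=[CH:8]/[CH2:7][O:6]/[CH:9]=[CH:1]/c1ccoc1`. A furan ring attached through its three-position sits on C1, and C1 is double-bonded to C9, which carries O6. On the other side of O6 comes the methylene C7, then C8, then C2, and C2 bears a methyl group.

B: So six atoms in a row, with oxygen in the middle of the chain. What has to happen to reach `C[C@@H:2]([CH:8]=[CH2:7])[C@H:1](c1ccoc1)[CH:9]=[O:6]`?

A: C1-C2 forms and O6-C7 breaks. C9-O6 rises to a double bond and so does C7-C8. C1-C9 drops to a single bond, and C8-C2 drops to a single bond too. The reacting atoms close a ring of six atoms at the transition state, in the boat shape. C1 and C2 both become stereocentres.

B: What would someone say with nothing but these drawings?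

A: The forecaster reasoned that a pericyclic shift of this kind should have a single transition state and no intermediate, so the bonds would change in one stage. It reasoned that the furyl group on C1 and the methyl on C2 should bring the barrier down somewhat. The forecaster thought the boat would cost extra against a chair, and its figure for the barrier was expected to carry that penalty.

B: And the sequence of the two sigma bonds?

A: The forecaster argued that oxygen should let go of the allyl fragment readily, so the cleavage of the carbon-oxygen bond would run ahead of the carbon-carbon bond making. It expected the two substituents to tighten the arrangement somewhat, but the cleavage should still come first. The forecaster judged that the transition state should lie roughly midway along the bond changes.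

B: Then let us walk the path. Conventions?

A: Two of them: unless something else is named, an energy here is an electronic energy at B3LYP-D3(BJ)/def2-SVP in the gas phase, and a barrier is counted from the minimum at the reactant end of the path. Also, charges are IAO charges and bond orders are Wiberg bond orders in the IAO basis.

B: Where do the two sigma bonds stand on the way up to the top?

A: In the calculation, at 27% of the stretch of the path in which the bonds change the electronic energy at B3LYP-D3(BJ)/def2-SVP in the gas phase is 25.3 kcal/mol above the minimum at the reactant end of the path, with C1-C2 at 2.66 Å (bond order 0.12), O6-C7 at 1.91 Å (0.49).

B: And the top itself, how high is it?

A: The computed path has a barrier of 26.8 kcal/mol in electronic energy above the minimum at the reactant end of the path at B3LYP-D3(BJ)/def2-SVP in the gas phase. A single-point energy on the same geometries gives a barrier of 34.2 kcal/mol in electronic energy above the minimum at the reactant end of the path at ωB97M-V/def2-TZVP//B3LYP-D3(BJ)/def2-SVP in the gas phase.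

B: How does the height stand against the figure from the drawings?

A: The blind forecast of 29.0 kcal/mol for the barrier in electronic energy above the minimum at the reactant end of the path at B3LYP-D3(BJ)/def2-SVP in the gas phase was 2.2 kcal/mol too high.

B: Now look just past the summit, at the same two distances.

A: There, at 49% of the stretch of the path in which the bonds change the electronic energy at B3LYP-D3(BJ)/def2-SVP in the gas phase is 26.1 kcal/mol above the minimum at the reactant end of the path, with C1-C2 at 2.45 Å (bond order 0.32), O6-C7 at 2.24 Å (0.19).

B: Then the sequence.

A: On which bond moves when: the blind forecast that O6-C7 would change before C1-C2 along the path holds: along the path O6-C7 changes before C1-C2.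

B: Is there any pause along the way?

A: As to the course of the path, the forecast that the path would run in one stage holds: along the path the bonds change in one stage.

B: And the place of the summit among the bond changes?

A: The forecast that the transition state would be central holds: judged by how far the bond changes have come, the transition state is central.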